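A: The forecaster thought of a proton on seeing `C1OC[C@H:7]2[NH:9][C@@H]12` and `C1OC[C@@H]2[NH2+:9][C-:7]12`. H7 sits on C7, next to the aziridine nitrogen N9. The forecaster reasoned that C7 would give up H7 as a proton, and that N9 would take it with its lone pair.

B: The drawn structures say this: C7-H7 breaks, N9-H7 forms, and the product carries a formal minus on C7 and a formal plus on N9. The three reacting atoms form a ring of three at the saddle point. What did the forecaster make of the cost?

A: Two arguments. The forecaster judged that a localized negative carbon beside a positive nitrogen would lie high in energy without a medium around it. It reasoned also that the orbitals on C7 and N9 would bind the migrating hydrogen poorly within so acute a triangle. The barrier was expected to stand only somewhat above the product itself.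

B: And the look of the transition state?

A: The forecaster inferred that the saddle point should come late on such a climb. The bond from carbon to hydrogen was expected to be stretched well past its resting value, and the bond from nitrogen to hydrogen should be close to made.

B: Then geometry before energy. Where do the two bonds begin and end?

A: The calculation gives C7-H7 measuring 1.10 Å at the reactant end of the path. At the other end it gives N9-H7 measuring 1.02 Å at the product end of the path. At the saddle point it finds 1.21 Å for N9-H7 and 1.34 Å for C7-H7 at the transition state.

B: Lengths are one gauge. What about the bonding itself?

A: A word on definitions: the charges are IAO charges and the bond orders are of Wiberg's kind, in the IAO basis, at B3LYP-D3(BJ)/def2-SVP. The calculation gives an N9-H7 bond order of 0.47 at the transition state and a C7-H7 bond order of 0.43. As a share of the whole change, the two forming and breaking bonds have made 53% of their change in bond order on average. The calculation also gives a synchronicity of 0.97 at the transition state, and the path runs in one stage.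

B: The forecaster pictured a proton in flight. Do the charges speak to that?

A: The calculation starts with C7 with a charge of -0.05 e at the reactant end of the path and H7 with a charge of 0.14 e. At the saddle point it gives C7 with a charge of -0.24 e at the transition state and H7 with a charge of 0.26 e. For the nitrogen it gives N9 with a charge of -0.41 e at the reactant end of the path, then N9 with a charge of -0.41 e at the transition state.

B: Now the energies. By which convention?

A: For everything that comes next, energies are given in electronic energy at ωB97M-V/def2-TZVP//B3LYP-D3(BJ)/def2-SVP in the gas phase, unless something else is named, and a barrier is counted from the minimum at the reactant end of the path. The calculation gives a barrier of 62.5 kcal/mol in electronic energy above the minimum at the reactant end of the path at ωB97M-V/def2-TZVP//B3LYP-D3(BJ)/def2-SVP in the gas phase. For the whole step it gives a reaction energy of 45.9 kcal/mol in electronic energy between the minima at the two ends of the path at ωB97M-V/def2-TZVP//B3LYP-D3(BJ)/def2-SVP in the gas phase.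

B: Take the guesses one at a time. The energy?

A: On the height, the blind forecast of 62.0 kcal/mol for the barrier in electronic energy above the minimum at the reactant end of the path at ωB97M-V/def2-TZVP//B3LYP-D3(BJ)/def2-SVP in the gas phase came out 0.5 kcal/mol too low, which counts as a hit.

B: The forming bond?

A: On that distance, the blind forecast of 1.28 Å for N9-H7 at the transition state came out 0.07 Å too long, which counts as a hit.

B: The breaking bond?

A: There, the forecast of 1.38 Å for C7-H7 came out 0.04 Å too long, which counts as a hit.

B: And the place of the saddle point along the path?

A: On that point, the blind forecast that the transition state would be late does not hold: the saddle point is central.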